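Question: for the shift of the isopropyl group from nitrogen to oxygen in `C[C:7](=[O:8])[N:4](C)[CH:9](C)C`, how high is the barrier, and how does the number differ from one level of theory to another?

Answer. One bond has to be made and one has to be broken: C9-O8 forms and C9-N4 breaks. The labelled reaction is `C[C:7](=[O:8])[N:4](C)[CH:9](C)C>>C/[C:7]([O:8][CH:9](C)C)=[N:4]\C`. In the reactant, the carbon C9 of the isopropyl group is bonded to N4, and N4 is bonded to the carbonyl carbon C7, which carries O8 by a double bond. In the product `C/[N:4]=[C:7](\C)[O:8][CH:9](C)C`, C9 is bonded to O8. The drawn structures show two further changes: N4-C7 rises to a double bond, and C7-O8 drops to a single bond. The carbon C9 therefore passes from one end of the chain N4, C7, O8 to the other end. At the saddle point the reacting atoms N4, C7, O8 and C9 form a ring of four atoms.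

The saddle point and the minima on both sides were optimised at B3LYP-D3(BJ)/def2-SVP in the gas phase; each further level is a single point on these structures. What is open is this. How high is the barrier at the level of the geometries? What does each of the two further levels give for it? What does the step cost between its two end points?

A word on the convention comes before any energy: what follows is electronic energy at B3LYP-D3(BJ)/def2-SVP in the gas phase wherever nothing else is named, with each barrier counted from the minimum at the reactant end of the path.

As for the barriers, with the saddle point and the minima on both sides kept as optimised at B3LYP-D3(BJ)/def2-SVP, the barrier in electronic energy above the minimum at the reactant end of the path in the gas phase comes to 65.2 kcal/mol at B3LYP-D3(BJ)/def2-SVP, 64.4 kcal/mol at B3LYP/def2-SVP and 71.3 kcal/mol at M06-2X/def2-TZVP.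

Next come the reaction energies. The level of the geometries yields a reaction energy in electronic energy between the minima at the two ends of the path at B3LYP-D3(BJ)/def2-SVP in the gas phase that comes to 14.8 kcal/mol. The first single point has a reaction energy in electronic energy between the minima at the two ends of the path at B3LYP/def2-SVP//B3LYP-D3(BJ)/def2-SVP in the gas phase that comes to 12.9 kcal/mol. The second single point has a reaction energy in electronic energy between the minima at the two ends of the path at M06-2X/def2-TZVP//B3LYP-D3(BJ)/def2-SVP in the gas phase that comes to 12.5 kcal/mol.

The shifts of the barrier remain, taken in the same order of levels. Set against B3LYP-D3(BJ)/def2-SVP, B3LYP/def2-SVP//B3LYP-D3(BJ)/def2-SVP moves the barrier, counted from the minimum at the reactant end of the path, by 0.8 kcal/mol, which counts as about the same, both in electronic energy in the gas phase. Set against B3LYP-D3(BJ)/def2-SVP, M06-2X/def2-TZVP//B3LYP-D3(BJ)/def2-SVP raises the barrier, counted from the minimum at the reactant end of the path, by 6.1 kcal/mol, both in electronic energy in the gas phase.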